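Two bonds are at issue in `C(C)C(c1c2ccc(cc2on1)Nc1n[nH]c2ncc[n:6]c12)CC.c1(ccc(F)cc1)[CH2:7][Br:8]>>c1cc(cc2c1c(no2)C(CC)CC)Nc1n[nH]c2ncc[n+:6]([CH2:7]c3ccc(cc3)F)c21.[Br-:8]`: N6-C7 forms and C7-Br8 breaks. In kind, the step is an SN2 attack on an alkyl halide by the ring nitrogen of a pyridine-type heteroarene.

N6 is a ring nitrogen of the substrate. C7 is the methylene carbon of the fluorobenzyl bromide, bonded to the fluorinated ring and to Br8. In the product N6 bears a formal positive charge and carries the fluorobenzyl group, while Br8 stands apart as bromide. Two neutral reactants give two charged products. How high is the barrier between the two sides? And what does the word barrier refer to: which kind of energy, counted from which zero?

First the terms of the count: barriers start from the separate molecules, in gas-phase electronic energy, where nothing else is named. Energies and structures come from OrbMol v2, a neural network potential. Under those terms the calculation assigns the step a 22.8 kcal/mol barrier, in electronic energy, above the isolated molecules. The path started from one starting conformer.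

What becomes of this figure when the kind of energy changes? The next kind to consider is free energy, with low modes treated after Grimme. In that treatment each vibration's contribution lies between that of an oscillator and that of a free rotor, and the softer the vibration, the closer it stands to the rotor. Free energy (298 K, 1 atm, Grimme's treatment of low modes) instead of electronic energy lifts the barrier measured from the separate molecules by 15.7 kcal/mol. The same saddle point carries a 38.5 kcal/mol barrier, in free energy, above the isolated molecules.

From where is the barrier counted? For two partners there are two candidates for the zero. One has served so far. The other gives the step a 35.0 kcal/mol barrier, in electronic energy, above the two partners' complex. The electronic barrier is 12.2 kcal/mol higher from the complex of both partners than from the isolated molecules. In free energy this step has a 35.7 kcal/mol barrier, in free energy, above the two partners' complex. The potential aims to copy ωB97M-V/def2-TZVPD.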